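Which bonds change in `C[C@@:2]1(C2CC2)[CH:3]=[CH:7][CH2:9][S:4]1(=O)=O>>C/[C:2](C1CC1)=[CH:3]\[CH:7]=[CH2:9].O=[S:4]=O`, and how high is the barrier of this step?

C2-S4 and C9-S4 break, C2-C3 rises to a double bond, C7-C9 rises to a double bond, and C3-C7 drops to a single bond. Two bonds break, and no bond forms between atoms that are unconnected in the reactant.

The reactant `C[C@@:2]1(C2CC2)[CH:3]=[CH:7][CH2:9][S:4]1(=O)=O` is a five-membered ring that runs from S4 through C2, C3, C7 and C9 and back to S4. Its one ring double bond joins C3 and C7. S4 carries two oxygens, each doubly bonded. C2 carries a methyl group and a cyclopropyl group, and with C3 and S4 it has four different neighbours, so C2 is a stereocentre. C9 is a methylene carbon, and C3 and C7 carry one hydrogen each. The two carbons bound to S4 are therefore unlike: C2 bears no hydrogen and C9 bears two.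

One molecule gives two. S4 departs with both its oxygens as sulfur dioxide, `O=[S:4]=O`, and the four carbons C2, C3, C7 and C9 remain as an open chain, the diene `[CH2:9]=[CH:7]/[CH:3]=[C:2](\C)C1CC1`. Each end of that chain is bound to S4 in the reactant and doubly bonded to its inner neighbour in the diene. C2 has three neighbours in the diene, so it is no stereocentre there. The methyl group and the cyclopropyl ring stay on C2, and the hydrogens stay on their carbons.

How high is this step?

Energies are electronic, at B3LYP-D3(BJ)/def2-SVP; the barrier is counted from the minimum at the reactant end of the path; each number in a solvent rests on single points at the gas-phase geometries and is set against the gas phase; 0.5 kcal/mol or less counts as about the same. For the path from the ring to the two products, the calculation finds a barrier of 18.9 kcal/mol in the gas phase. Acetonitrile raises the barrier by 0.8 kcal/mol in the conductor-like model and raises it by 0.8 kcal/mol in SMD. Toluene raises the barrier by 0.5 kcal/mol in the conductor-like model and raises it by 0.3 kcal/mol in SMD: both count as about the same as in the gas phase. Between the two solvents in the conductor-like model the barrier differs by 0.3 kcal/mol, which counts as about the same. The charges are IAO charges. The labelled atoms are the five ring atoms as drawn, C2, C3, C7, C9 and S4: at them C2-S4 and C9-S4 break, C2-C3 and C7-C9 rise to double bonds, and C3-C7 drops to a single bond. Signs aside, the labelled atoms bear 0.61 e less charge at the transition state than at the reactant end of the path. Of every 100 steps computed alike whose labelled atoms bear over 0.10 e less charge, signs aside, at the transition state, acetonitrile in the conductor-like model lowers the barrier in 31, leaves it about the same in 35 and raises it in 34: this step is one of the 34 with the higher barrier; in SMD acetonitrile raises this step's barrier. B3LYP-D3(BJ)/def2-SVP puts this step's gas-phase barrier too low: on the same geometries ωB97M-V/def2-TZVP gives 32.8 kcal/mol.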